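In `CC(C)O[C@@H:5](C)/[CH:2]=[CH:6]\[CH:3]=[CH2:9]>>CC(C)O/[C:5](C)=[CH:2]/[CH:6]=[CH:3]\[CH3:9]` one bond has to be made, H5-C9, and one has to be broken, H5-C5. As drawn, from left to right, this step is a [1,5]-sigmatropic hydrogen shift. The reactant is an ether. Its oxygen carries an isopropyl group on one side and, on the other, C5, a saturated carbon that bears four different substituents: the oxygen, a methyl group, the hydrogen H5 and the alkene carbon C2. C5 is therefore the one stereocentre of the molecule, and H5 is the hydrogen that stands on it. From C5 an unbranched chain of carbon atoms runs on through C2, C6 and C3 to C9, a methylene end. The chain holds a conjugated diene: C2-C6 is a double bond, C3-C9 is a double bond, and C6-C3 is the single bond that joins them. As drawn, C5 and C3 stand cis across the C2-C6 double bond. H5 starts on one end of this five-carbon stretch and has to arrive on the other end, and the four bonds of the chain between those ends all change in the same step. C5-C2 rises to a double bond and C6-C3 rises to a double bond, while C2-C6 drops to a single bond and C3-C9 drops to a single bond. The product is a dienol ether. C5 now bears the oxygen, the methyl group and a double bond to C2, and C9 is now a methyl group. Across the new C5-C2 double bond the oxygen and C6 stand trans; across the new C6-C3 double bond C2 and C9 stand cis. Counted from the reactant at its lowest located minimum: electronic energies, gas phase, geometries from B3LYP-D3(BJ)/def2-SVP throughout. At B3LYP/def2-SVP this step's barrier is 33.6 kcal/mol, at B3LYP-D3(BJ)/def2-SVP 31.8 kcal/mol: a move by -1.8 kcal/mol. Its class, 502 steps computed alike, has a median of -1.2 kcal/mol for that change, with eight of ten from -2.9 kcal/mol to +0.6 kcal/mol: this step lies inside that span. Add the class's median to a barrier at B3LYP/def2-SVP: in eight of ten or more of these steps the sum lay within 1.8 kcal/mol of the barrier at B3LYP-D3(BJ)/def2-SVP; on a next step of the class allow for as much. This step's own sum, 32.4 kcal/mol, misses its barrier at B3LYP-D3(BJ)/def2-SVP by 0.6 kcal/mol: within the allowance.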